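The forecaster could see the drawn structures, the bonds that change, and the method to be used. It could see no energy, no length and no geometry from the calculation. The starting material is `[CH3:7][C@@H:8](C=O)[C:1]([NH2:5])=[O:3]`, a primary amide whose neighbouring carbon C8 carries a methyl group and an aldehyde group. The products are methane, `[CH4:7]`, and the three-membered ring `[H]/[N:5]=[C:1]1\[O:3][C@@H:8]1C=O`. On paper two bonds break and two bonds form. C7-C8 breaks and N5-H5 breaks. C7-H5 forms, which gives methane, and C8-O3 forms, which closes the small ring. The six reacting atoms make up a ring at the transition state.

The forecaster reasoned that the methyl group would be a very poor leaving group. It thought that the hydrogen would have an awkward trip from nitrogen to a carbon that is itself moving away. The forecaster argued that the new small ring with its outside double bond to nitrogen would be costly to build. It reasoned that the transition state would have to pay for all of this at once, so it expected a very high barrier. The forecaster judged that the bonds being made would be weaker at the top of the climb than those being given up, and it concluded that the transition state should look like the products. It therefore expected C7-C8 to be stretched past the midpoint of its breaking. The forecaster expected N5-H5 to be clearly elongated as well, with the hydrogen expected to sit closer to C7 than to N5.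

Now the geometry of the saddle point. The calculation gives 1.18 Å for C7-H5 and 2.17 Å for C8-O3 and 1.68 Å for N5-H5 and 2.07 Å for C7-C8 at the transition state. For reference, the starting structure has N5-H5 measuring 1.01 Å at the reactant end of the path and C7-C8 measuring 1.52 Å. The motion across the top has a single imaginary frequency of 707i cm-1, and N5-H5 makes up 49% of the stretching of the four forming and breaking bonds in the imaginary mode.

How far has each bond gone? A word on the bookkeeping: the bond orders are of Wiberg's kind, in the IAO basis and the charges are IAO charges, at B3LYP-D3(BJ)/def2-SVP. By that count, N5-H5 has covered 81% of the way to its product bond order at the transition state, and C7-H5 has covered 67% of the way to its product bond order. For the carbon-carbon bond, C7-C8 has covered 62% of the way to its product bond order. The ring closure is another matter: C8-O3 has covered 23% of the way to its product bond order. On the sequence, along the path N5-H5 and C7-H5 change together, and along the path C7-C8 changes before C8-O3. Overall, the four forming and breaking bonds have made 58% of their change in bond order on average at the transition state, and the path has a single stage.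

Next the cost. On the convention: what follows is electronic energy at ωB97M-V/def2-TZVP on geometries from B3LYP-D3(BJ)/def2-SVP in the gas phase wherever nothing else is named, with each barrier counted from the minimum at the reactant end of the path. The calculation finds that the same saddle point gives a barrier in electronic energy above the minimum at the reactant end of the path in the gas phase of 102.3 kcal/mol at B3LYP-D3(BJ)/def2-SVP, 108.0 kcal/mol at M06-2X/def2-TZVP and 105.8 kcal/mol at ωB97M-V/def2-TZVP. The step as a whole comes with a reaction energy of 60.0 kcal/mol in electronic energy between the minima at the two ends of the path at ωB97M-V/def2-TZVP//B3LYP-D3(BJ)/def2-SVP in the gas phase.

That leaves the guesses, one at a time. On the height of the climb, the blind forecast of 102.0 kcal/mol for the barrier in electronic energy above the minimum at the reactant end of the path at ωB97M-V/def2-TZVP//B3LYP-D3(BJ)/def2-SVP in the gas phase came out 3.8 kcal/mol too low. On the breaking bond to hydrogen, the blind forecast of 1.45 Å for N5-H5 at the transition state came out 0.23 Å too short. On the departing methyl group, the forecast of 2.20 Å for C7-C8 came out 0.13 Å too long, which counts as a hit. On where the saddle point sits along the path, the blind forecast that the transition state would be late does not hold: the saddle point is central.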